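Start with the groups you can read off this drawing: `C[C@@H:1]1[S:2][CH:4]=[C:6]1C(=O)C(F)(F)F>>C/[CH:1]=[C:6](\C(=O)C(F)(F)F)[CH:4]=[S:2]`. The step drawn here, read from left to right, is a four-electron ring opening of a 2H-thiete. What does C1 carry? It carries a methyl group and a hydrogen, and it is a stereocentre bonded to S2 and C6. And what about C6, its neighbour in the ring? It bears the trifluoroacetyl group and is joined to C4 by the double bond of the ring. C4 carries a hydrogen, and S2 has just its bonds to C1 and C4. You are looking at a four-membered ring of C1, S2, C4 and C6. Which bond breaks? S2-C1 breaks, and the ring opens there. What is new in the product? C6-C1 rises to a double bond, S2-C4 rises to a double bond, and C4-C6 drops to a single bond. You now have an open chain, with S2 as a terminal sulfur bonded to C4 alone. Both barriers are electronic energies in the gas phase, counted from the reactant at its lowest located minimum, on geometries from B3LYP-D3(BJ)/def2-SVP. 26.7 kcal/mol at M06-2X/def2-TZVP, 26.5 kcal/mol at ωB97M-V/def2-TZVP: this step's barrier moves by -0.2 kcal/mol between the two. In its class 106 steps are computed alike, median move 0.0 kcal/mol; between -0.2 kcal/mol and +0.6 kcal/mol fall eight of ten moves: this step lies at the lower edge of that span. The class's median move, 0.0 kcal/mol, is slight, and the allowance is what counts; what carries over to a next step computed alike is the barrier at M06-2X/def2-TZVP plus the class's median, with an allowance of 0.6 kcal/mol, as an estimate of the barrier at ωB97M-V/def2-TZVP: it held in eight of ten or more of these steps. With no median added, this step's two barriers, 26.7 kcal/mol and 26.5 kcal/mol, are 0.2 kcal/mol apart; the sum with the median is 26.7 kcal/mol, 0.2 kcal/mol the distance left: within the allowance. The 106 steps counted include this step.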